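Let me start at the reactant end of the path. Two partners stand there, `CC(C)c1cc[n:9]cc1` and `CO[CH2:3][Br:2]`. I write the whole step down: `CC(C)c1cc[n:9]cc1.CO[CH2:3][Br:2]>>CO[CH2:3][n+:9]1ccc(C(C)C)cc1.[Br-:2]`. The step drawn here, read from left to right, is a Menshutkin-type alkylation of an azine at nitrogen by an alkyl halide.

First the ring of the left partner. It has six atoms: five carbons and N9. As drawn, N9 carries no substituent and no charge. An isopropyl group stands on the ring carbon opposite N9. None of its atoms carries a label, and none of its bonds is on my list of changes.

Now the other partner. C3 is a methylene carbon with two neighbours besides hydrogen: the oxygen of a methoxy group and Br2. That oxygen stays bonded to C3 on both sides of the arrow. On the right of the arrow, N9 is bonded to C3 and carries a positive charge. Br2 stands alone as bromide, with a negative charge.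

So I count what must change. N9-C3 forms. C3-Br2 breaks. That makes two bonds, and C3 is the atom they share. Two answers are still open for me: where the transition state lies, and how the two bonds share out the path.

Barriers are counted from the complex of the two partners; unless something else is named they are given in electronic energy, in a conductor-like polarizable continuum model of acetonitrile, at B3LYP-D3(BJ)/ma-def2-SVP (with p functions on hydrogen); the geometries were optimised in that medium too. Bond orders are Wiberg bond orders in the IAO basis.

Where does the transition state lie? The transition state lies at 35% of the stretch of the path in which the bonds change. There I look at N9-C3 and C3-Br2. 35% into the stretch of the path in which the bonds change, the electronic energy at B3LYP-D3(BJ)/ma-def2-SVP (with p functions on hydrogen) in a conductor-like polarizable continuum model of acetonitrile stands at 6.2 kcal/mol above the complex of the two partners; N9-C3 is 2.49 Å long (bond order 0.13), C3-Br2 is 2.55 Å long (0.40). For the barrier the calculation gives a 6.2 kcal/mol barrier in electronic energy above the complex of the two partners at B3LYP-D3(BJ)/ma-def2-SVP (with p functions on hydrogen) in a conductor-like polarizable continuum model of acetonitrile. Beside it stands an 8.8 kcal/mol barrier in electronic energy above the complex of the two partners at ωB97M-V/def2-TZVP//B3LYP-D3(BJ)/ma-def2-SVP (with p functions on hydrogen) in a conductor-like polarizable continuum model of acetonitrile.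

Which of the two bonds has come further at the transition state? At the transition state, N9-C3 is less advanced than C3-Br2. Do the two bonds change together or one after the other? Along the path C3-Br2 changes before N9-C3. At what point of the stretch does each bond reach the middle of its change? C3-Br2 is half changed at 34% of the stretch of the path in which the bonds change, and N9-C3 is half changed at 67% of that stretch. The path has a single stage.

Next I read N9-C3 and C3-Br2 once more. 76% into the stretch of the path in which the bonds change, the electronic energy at B3LYP-D3(BJ)/ma-def2-SVP (with p functions on hydrogen) in a conductor-like polarizable continuum model of acetonitrile stands at 2.6 kcal/mol below the complex of the two partners; N9-C3 is 1.92 Å long (bond order 0.57), C3-Br2 is 3.08 Å long (0.06). At 76% of that stretch the path is not yet at its end: the energy there lies 20.2 kcal/mol above the minimum at the product end of the path. The calculation closes with a reaction energy in electronic energy between the minima at the two ends of the path at B3LYP-D3(BJ)/ma-def2-SVP (with p functions on hydrogen) in a conductor-like polarizable continuum model of acetonitrile that comes to -22.8 kcal/mol.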